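How far has the one new bond come when this step crosses its saddle point? The step as drawn is `FC(F)(F)[C:6](=[CH2:8])[CH-:2][N+:3]#[C:4]c1ccc(Cl)cc1>>FC(F)(F)[C:6]1=[CH:2][N:3]=[C:4](c2ccc(Cl)cc2)[CH2:8]1`. As drawn, from left to right, this step is a 1,5-electrocyclisation of a C-vinyl nitrile ylide.

The open chain runs from the methylene carbon C8 through C6 and C2 to N3 and on to C4. C2 bears the formal negative charge and N3 the formal positive one. C6 carries the trifluoromethyl group, and C4 carries the chlorophenyl ring. The two chain ends must join: C4-C8 forms. The product holds a five-membered ring. The drawing shows no bond that breaks. As drawn, C6-C8 drops to a single bond, C2-C6 rises to a double bond, and C4-N3 goes from triple to double. Do these changes run in one stage or in several? How much has each bond changed at the saddle point? Does charge pass between the two ends as they meet? How high is the climb, and where does the step end?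

The charges are IAO charges and the bond orders are of Wiberg's kind, in the IAO basis, at B3LYP-D3(BJ)/def2-SVP. Along the path the bonds change in one stage. The optimised saddle point has a C4-C8 distance of 2.45 Å at the transition state, and the closed ring has a C4-C8 distance of 1.51 Å at the product end of the path. The bond orders give C4-C8 with a bond order of 0.33 at the transition state, and C4-C8 has covered 25% of the way to its product bond order. Along the chain, the saddle point shows C6-C8 with a bond order of 1.54 and C2-C6 with a bond order of 1.31. The two bonds at nitrogen show C4-N3 with a bond order of 1.87 and C2-N3 with a bond order of 1.40. Placed on the path, the saddle point is early.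

Now the two ends. The calculation has C4 with a charge of -0.04 e at the reactant end of the path and C4 with a charge of 0.04 e at the transition state. At the methylene end, the same two points have C8 with a charge of -0.29 e at the reactant end of the path and C8 with a charge of -0.32 e at the transition state.

Now the climb. The setting, unless another is named: electronic energy, ωB97M-V/def2-TZVP//B3LYP-D3(BJ)/def2-SVP, the gas phase, with a barrier measured from the minimum at the reactant end of the path. Crossing the saddle point costs a barrier of 9.5 kcal/mol above the minimum at the reactant end of the path, in electronic energy at ωB97M-V/def2-TZVP//B3LYP-D3(BJ)/def2-SVP in the gas phase. Does a continuum medium move the barrier? The barrier, counted from the reactant at its lowest located minimum, moves by 0.3 kcal/mol on the way from the gas phase into the SMD (solvation model based on density) continuum model of acetonitrile, at B3LYP-D3(BJ)/def2-SVP, in electronic energy: the two values count as about the same. The step ends with a -52.2 kcal/mol reaction energy between the minima at the two ends of the path, in electronic energy at ωB97M-V/def2-TZVP//B3LYP-D3(BJ)/def2-SVP in the gas phase.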